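The bonds that have to be made and broken can be read from the atom labels of the reaction `COC(=O)c1ccc([S@@:7](=[O:2])[C@@H:5](C)[CH3:8])cc1>>COC(=O)c1ccc([S:7][OH:2])cc1.C[CH:5]=[CH2:8]`. The step drawn here, read from left to right, is a sulfoxide syn elimination. H8-C8 breaks, H8-O2 forms and C5-S7 breaks. The left side holds one molecule, a sulfoxide in which the sulfur atom S7 carries three groups: the oxygen atom O2, drawn with a double bond to it, a benzene ring, and the carbon atom C5 of an isopropyl group. The sulfur is drawn with a defined configuration. The benzene ring bears a methyl ester group at the carbon para to S7. C5 bears one hydrogen, an unlabelled methyl group and C8, which is the second methyl group of the isopropyl unit, with H8 among its three hydrogens. The atoms that react are linked in one chain within this molecule: O2 is bonded to S7, S7 to C5, C5 to C8 and C8 to H8. The right side holds two molecules. One is a sulfenic acid, in which S7 now bears the ring and a single bond to O2, and O2 bears the former H8. The other is propene, in which C8-C5 rises to a double bond, with C5 bearing the methyl group and one hydrogen, and C8 a methylene end. One level throughout, B3LYP-D3(BJ)/def2-SVP, gas phase, geometries and harmonic frequencies included; in this class one molecule passes through the saddle point; each barrier is taken from the reactant at its lowest located minimum. Vibrations keep half a quantum each even at absolute zero: the zero-point energy; its change on the way to the saddle point goes into the barrier. For this step the calculation gives 21.8 kcal/mol in electronic energy and 18.0 kcal/mol with zero-point energy: its correction is -3.8 kcal/mol. Among 71 steps of this class the correction runs from -4.2 kcal/mol to -3.6 kcal/mol in four cases of five, with -4.0 kcal/mol as its median; the step told here lies inside that range. Taking 4.0 kcal/mol off the electronic barrier of each of these steps gave the one with zero-point energy to within 0.4 kcal/mol in at least four cases in five: the margin to keep. 21.8 kcal/mol less 4.0 kcal/mol leaves 17.8 kcal/mol; computed: 18.0 kcal/mol; the gap, 0.2 kcal/mol, lies inside the margin. B3LYP-D3(BJ)/def2-SVP puts this step's electronic barrier too low: on the same geometries ωB97M-V/def2-TZVP gives 34.3 kcal/mol.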